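`COC/[CH:4]=[CH:2]/[CH:3]=[CH2:7].FC(F)[CH:8]=[O:9]`

The bonds I have to make are C7-C8 and C4-O9, and both can be read off the reaction as drawn: `COC/[CH:4]=[CH:2]/[CH:3]=[CH2:7].FC(F)[CH:8]=[O:9]>>COC[C@H:4]1[CH:2]=[CH:3][CH2:7][C@@H:8](C(F)F)[O:9]1`. C7 is the methylene end of the diene, and C4 is its other end, the carbon carrying the methoxymethyl group. C8 is the aldehyde carbon bearing the difluoromethyl group, and O9 is its oxygen. Nothing comes apart completely: C8-O9 drops to a single bond, C7-C3 drops to a single bond and C2-C4 drops to a single bond, and C3-C2 rises to a double bond. In the product, C4, C2, C3, C7, C8 and O9 make up a ring of six atoms.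

As drawn, from left to right, this step is a hetero-Diels-Alder reaction of a diene with a heterodienophile.

At the saddle point the reacting atoms form a ring of six atoms, in the endo arrangement, with difluoromethyl as the reference group. The saddle point and the minima on both sides were optimised at B3LYP-D3(BJ)/def2-SVP. Anyone planning this step has plain questions. How high is the barrier between the two partners and the product? How much energy comes out over the whole step? What number does each level of theory put on these two?

The level is B3LYP-D3(BJ)/def2-SVP in the gas phase, the energies are given in electronic energy and a barrier is counted from the separated molecules, unless something else is named. The calculation gives a barrier of 8.4 kcal/mol at B3LYP-D3(BJ)/def2-SVP in the gas phase, in electronic energy, above the separated molecules. For the whole step it finds a -35.5 kcal/mol reaction energy at B3LYP-D3(BJ)/def2-SVP in the gas phase, in electronic energy, between the separate, relaxed molecules of the two sides.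

Every other level is a single point on those optimised structures. What does ωB97M-V/def2-TZVP make of them? Its single points carry a barrier of 15.0 kcal/mol at ωB97M-V/def2-TZVP//B3LYP-D3(BJ)/def2-SVP in the gas phase, in electronic energy, above the separated molecules. The two sides of the reaction come out with a -34.0 kcal/mol reaction energy at ωB97M-V/def2-TZVP//B3LYP-D3(BJ)/def2-SVP in the gas phase, in electronic energy, between the separate, relaxed molecules of the two sides. In electronic energy in the gas phase, the change from B3LYP-D3(BJ)/def2-SVP to ωB97M-V/def2-TZVP//B3LYP-D3(BJ)/def2-SVP raises the barrier, counted from the separated molecules, by 6.6 kcal/mol.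

Next comes ωB97X-D/def2-TZVP, which keeps the basis set and swaps the functional. Here the saddle point stands at a barrier of 16.4 kcal/mol at ωB97X-D/def2-TZVP//B3LYP-D3(BJ)/def2-SVP in the gas phase, in electronic energy, above the separated molecules. For the product side this level shows a -31.7 kcal/mol reaction energy at ωB97X-D/def2-TZVP//B3LYP-D3(BJ)/def2-SVP in the gas phase, in electronic energy, between the separate, relaxed molecules of the two sides. In electronic energy in the gas phase, the change from B3LYP-D3(BJ)/def2-SVP to ωB97X-D/def2-TZVP//B3LYP-D3(BJ)/def2-SVP raises the barrier, counted from the separated molecules, by 8.0 kcal/mol.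

Then there is ωB97X-D/6-311+G(d,p), the same functional with another basis set. With it the calculation arrives at a barrier of 14.3 kcal/mol at ωB97X-D/6-311+G(d,p)//B3LYP-D3(BJ)/def2-SVP in the gas phase, in electronic energy, above the separated molecules. The full step stands at a -33.6 kcal/mol reaction energy at ωB97X-D/6-311+G(d,p)//B3LYP-D3(BJ)/def2-SVP in the gas phase, in electronic energy, between the separate, relaxed molecules of the two sides. In electronic energy in the gas phase, the change from B3LYP-D3(BJ)/def2-SVP to ωB97X-D/6-311+G(d,p)//B3LYP-D3(BJ)/def2-SVP raises the barrier, counted from the separated molecules, by 5.9 kcal/mol.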